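The ring of `N#CC[C:8]1=[C:1](C#N)[C:5](=[O:2])[C:6](=[O:9])[O:10]1` has five members. A cyanomethyl group sits on C8 and a cyano group on C1, C5 carries the carbonyl oxygen O2, and C6 carries O9 and is bonded to the ring oxygen O10. The step as drawn is `N#CC[C:8]1=[C:1](C#N)[C:5](=[O:2])[C:6](=[O:9])[O:10]1>>N#CC[C:8]([C:1](C#N)=[C:5]=[O:2])=[O:10].[C-:6]#[O+:9]`.

Which bonds change? O10-C6 and C6-C5 break, and C6 leaves with O9. In the drawing, O10-C8 and C5-C1 each rise to a double bond, and C1-C8 drops to a single bond. As drawn, from left to right, this step is a loss of carbon monoxide from a furan-2,3-dione to an alpha-oxoketene.

What should this cost? The forecaster reasoned that the cyano group on C1 would ease the way to the transition state. The forecaster thought the neighbouring carbonyls would already weaken O10-C6 and C6-C5. The forecaster expected the barrier to stay substantial all the same. For the overall energy, the forecaster judged that the lost sigma bonds would outweigh the new triple bond. The forecaster concluded that the step would be uphill in electronic energy.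

How high is the barrier, then? The setting, unless another is named: electronic energy, ωB97M-V/def2-TZVP//B3LYP-D3(BJ)/def2-SVP, the gas phase, with a barrier measured from the reactant at its lowest located minimum. The calculation places the saddle point at a barrier of 23.9 kcal/mol at ωB97M-V/def2-TZVP//B3LYP-D3(BJ)/def2-SVP in the gas phase, in electronic energy, above the reactant at its lowest located minimum. The blind forecast of 33.0 kcal/mol for the barrier in electronic energy above the reactant at its lowest located minimum at ωB97M-V/def2-TZVP//B3LYP-D3(BJ)/def2-SVP in the gas phase came out 9.1 kcal/mol too high.

What does the kind of energy do to that figure? Zero-point energy leads to a barrier of 21.3 kcal/mol at ωB97M-V/def2-TZVP//B3LYP-D3(BJ)/def2-SVP in the gas phase, in electronic energy with zero-point energy, above the reactant at its lowest located minimum. Enthalpy brings a barrier of 22.0 kcal/mol at ωB97M-V/def2-TZVP//B3LYP-D3(BJ)/def2-SVP in the gas phase, in enthalpy, above the reactant at its lowest located minimum. The free energy of activation is the free energy of the saddle point minus that of the starting minimum, at a stated temperature and standard state. The harmonic treatment yields a barrier of 20.3 kcal/mol at ωB97M-V/def2-TZVP//B3LYP-D3(BJ)/def2-SVP in the gas phase, in free energy (harmonic, 1 atm), above the reactant at its lowest located minimum. Low modes after Grimme bring a barrier of 20.6 kcal/mol at ωB97M-V/def2-TZVP//B3LYP-D3(BJ)/def2-SVP in the gas phase, in free energy (low modes after Grimme, 1 atm), above the reactant at its lowest located minimum.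

And the level of theory? Keeping the structures of the saddle point and of the minima on both sides as B3LYP-D3(BJ)/def2-SVP gave them, the barrier in electronic energy above the reactant at its lowest located minimum in the gas phase is 24.9 kcal/mol at B3LYP-D3(BJ)/def2-SVP, 24.4 kcal/mol at B3LYP/6-31G(d), 23.3 kcal/mol at B3LYP-D3(BJ)/6-31G(d), 24.5 kcal/mol at M06-2X/def2-TZVP and 23.9 kcal/mol at ωB97M-V/def2-TZVP.

What does a continuum medium do? The barrier, counted from the reactant at its lowest located minimum, rises by 3.0 kcal/mol on the way from the gas phase into the SMD (solvation model based on density) continuum model of toluene, at B3LYP-D3(BJ)/def2-SVP, in electronic energy. The second solvent brings this: the barrier, counted from the reactant at its lowest located minimum, rises by 5.0 kcal/mol on the way from the gas phase into the SMD (solvation model based on density) continuum model of acetonitrile, at B3LYP-D3(BJ)/def2-SVP, in electronic energy.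

Where does the step lead? The path ends with a 9.3 kcal/mol reaction energy at ωB97M-V/def2-TZVP//B3LYP-D3(BJ)/def2-SVP in the gas phase, in electronic energy, between the minima at the two ends of the path. The products apart show an 11.5 kcal/mol reaction energy at ωB97M-V/def2-TZVP//B3LYP-D3(BJ)/def2-SVP in the gas phase, in electronic energy, between the separate, relaxed molecules of the two sides. The blind forecast of 8.0 kcal/mol for the reaction energy in electronic energy between the separate, relaxed molecules of the two sides at ωB97M-V/def2-TZVP//B3LYP-D3(BJ)/def2-SVP in the gas phase came out 3.5 kcal/mol too low.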